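`C[C@@H:1](c1cccc(C#N)c1)/[CH:3]=[CH:8]\[CH:2]=[CH2:9]`

What barrier, what lengths for H1-C1 and H1-C9 and what kind of transition state belong to the step `C[C@@H:1](c1cccc(C#N)c1)/[CH:3]=[CH:8]\[CH:2]=[CH2:9]>>C/[C:1](c1cccc(C#N)c1)=[CH:3]\[CH:8]=[CH:2]/[CH3:9]`?

The forecaster's first thought was that H1 on the saturated carbon C1 would travel along the cis chain to the terminal carbon C9. The step drawn here, read from left to right, is a [1,5]-sigmatropic hydrogen shift.

The drawn structures give the frame. C1 carries H1, a methyl group, the aryl ring and the chain, which runs through C3, C8 and C2 to C9. The cyano group stands meta on the ring. As drawn, H1-C1 breaks and H1-C9 forms, while C3-C8 and C2-C9 drop to single bonds and C1-C3 and C8-C2 rise to double bonds. In the product C9 is a methyl carbon, the double bond C1-C3 stands next to the aryl ring, and C8-C2 is the second double bond.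

The forecaster expected the substitution at C1 to bring the barrier down. It judged the bond from tertiary C1 to H1 to be comparatively weak. The forecaster reasoned that the aryl ring would stabilise the radical-like character developing at C1 in the transition state. It argued that the product would gain conjugation of the new double bond with the aryl ring. It expected one trisubstituted and one disubstituted alkene to replace the terminal vinyl group. The step should therefore be clearly downhill, and that should lower the barrier somewhat. The remote cyano group should exert an inductive pull and should change little. The forecaster assumed that the cis geometry would already place the chain favorably. The forecaster pictured both partial bonds to H1 as stretched at the transition state, with the bond to C9 somewhat longer than the bond to C1. The forecaster concluded that the transition state would be central.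

Now the calculation. The setting, unless another is named: electronic energy with zero-point energy, ωB97M-V/def2-TZVP//B3LYP-D3(BJ)/def2-SVP, the gas phase, with a barrier measured from the reactant at its lowest located minimum. For the climb from the reactant, the calculation gives a barrier that comes to 34.2 kcal/mol above the reactant at its lowest located minimum, in electronic energy with zero-point energy at ωB97M-V/def2-TZVP//B3LYP-D3(BJ)/def2-SVP in the gas phase. The blind forecast of 31.0 kcal/mol for the barrier in electronic energy with zero-point energy above the reactant at its lowest located minimum at ωB97M-V/def2-TZVP//B3LYP-D3(BJ)/def2-SVP in the gas phase proved 3.2 kcal/mol too low. The step ends with a -4.9 kcal/mol reaction energy between the reactant and the product, each at its lowest located minimum, in electronic energy with zero-point energy at ωB97M-V/def2-TZVP//B3LYP-D3(BJ)/def2-SVP in the gas phase.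

The next question is the geometry. The path starts with H1-C1 measuring 1.10 Å at the reactant end of the path. The optimised transition state shows H1-C1 measuring 1.43 Å at the transition state. The forecast of 1.40 Å for H1-C1 proved 0.03 Å too short, which counts as a hit. The other partial bond appears as H1-C9 measuring 1.43 Å. The forecast of 1.48 Å for H1-C9 proved 0.05 Å too long, which counts as a hit. H1-C9 at the transition state, 1.43 Å, and H1-C1, 1.43 Å, are about the same. The shift closes with H1-C9 measuring 1.10 Å at the product end of the path.

Next come the bond orders and charges. The bond orders are of Wiberg's kind, in the IAO basis and the charges are IAO charges, at B3LYP-D3(BJ)/def2-SVP. The path runs in one stage, and along the path H1-C1 and H1-C9 change together. The two bonds to H1 carry a bond order of 0.45 for H1-C1 at the transition state and a bond order of 0.46 for H1-C9. The carbon chain has a bond order of 1.26 for C1-C3 and a bond order of 1.41 for C8-C2. Beside them stand a bond order of 1.51 for C3-C8 and a bond order of 1.41 for C2-C9.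

The moving hydrogen carries a charge of 0.14 e on H1 at the reactant end of the path and then a charge of 0.14 e on H1 at the transition state. The carbon that gives it up has a charge of -0.10 e on C1 at the reactant end of the path and then a charge of -0.06 e on C1 at the transition state. The carbon that receives it has a charge of -0.28 e on C9 at the reactant end of the path and then a charge of -0.34 e on C9 at the transition state.

How far have the bonds come at the transition state? H1-C1 has made 51% of its change in bond order, and H1-C9 has made 47% of its change in bond order. On average the two forming and breaking bonds stand at 49% of their change in bond order, with a synchronicity of 0.96 at the transition state. The blind forecast that the transition state would be central holds: the saddle point is central.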